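`C([C@H](C(=O)O)N)CS(=O)(C[CH:4]CC)=O.[CH2:7]=[CH:5]C(=O)OC`

How long is the forming bond between C4 and C7 in the transition structure, and how high is the barrier to reach it?

The reaction as drawn: `C([C@H](C(=O)O)N)CS(=O)(C[CH:4]CC)=O.[CH2:7]=[CH:5]C(=O)OC>>C([C@H:4]([CH2:7][CH:5]C(=O)OC)CC)S(CC[C@@H](N)C(O)=O)(=O)=O`.

The step is an addition of a carbon radical to an alkene that bears an acceptor group.

Reading the structures: C4 in the substrate is the radical carbon. It bears one hydrogen, an ethyl group and a methylene group that links it to the sulfonyl group. Beyond the sulfur, a two-carbon chain runs to a carbon with an amino group and a carboxylic acid group. In the methyl acrylate, C7 is the methylene end of the alkene and C5 bears the ester group.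

C4-C7 forms, and C7-C5 becomes a single bond. In the product, the radical carbon is C5, right beside the ester group, and C4 has become a stereocentre.

What are the lengths of these two bonds at the transition state? The computed structure has a C4-C7 separation of 2.30 Å in the transition structure and C7-C5 at 1.36 Å in the transition structure. Compare C7-C5 at 1.32 Å at the reactant end of the path and C7-C5 at 1.48 Å in the path's last minimum. The forming bond appears as C4-C7 at 1.55 Å at the path's end.

Now the energies. Note for later: values are gas-phase electronic energy, counted from the partners' complex.

The origin of energies and coordinates is a neural network potential, OrbMol v2.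

How high is the climb? The calculation finds a 7.8 kcal/mol barrier. And what is the energy balance of the whole step? The addition comes with a -21.7 kcal/mol reaction energy, from the first minimum to the last. One arrangement and conformer of the partners was followed, and a lower one may exist. The potential stands in for ωB97M-V/def2-TZVPD.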